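`CC(=O)[N-:5][N+:4](C)=[CH2:1].C[CH:2]=[CH2:8]`

Let us start at the board with the bonds. Two bonds have to be made: C1-C8 forms, and N5-C2 forms. No bond is broken outright. We also write down C1-N4, which drops to a single bond, and C8-C2, which drops to a single bond.

Now the molecules that carry these atoms. One reactant is `CC(=O)[N-:5][N+:4](C)=[CH2:1]`. C1 is its methylene end, doubly bonded to N4, which carries a methyl group and the formal positive charge. N5 sits next to N4, carries the formal negative charge, and bears the acetyl group. The other reactant is `C[CH:2]=[CH2:8]`, where C8 is the methylene end of the alkene and C2 is the carbon that bears the methyl group. The product is `CC(=O)[N:5]1[N:4](C)[CH2:1][CH2:8][C@@H:2]1C`. We count around its ring: two nitrogens and three carbons, so a five-membered ring, with the methyl-bearing carbon next to the acylated nitrogen. The calculated transition state has the endo shape.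

What do we want to know? How many stages does the path have? Where on it does the transition state lie? How long are the two new bonds at the points we stop at, and how high is the energy there? And how high is the barrier?

We need two conventions in place. On energies, the level is B3LYP-D3(BJ)/def2-SVP in the gas phase and the energies are given in electronic energy, unless something else is named; a barrier is counted from the complex of the two partners. On the bonding, the bond orders are of Wiberg's kind, in the IAO basis and the charges are IAO charges.

As for the overall form, the path has a single stage.

We walk from the reactant end. At our opening stop we look at the two gaps between the partners, carbon to carbon and nitrogen to carbon, and at the energy. In the calculation, 2% into the stretch of the path in which the bonds change, the electronic energy at B3LYP-D3(BJ)/def2-SVP in the gas phase stands at 3.6 kcal/mol above the complex of the two partners; C1-C8 is 2.80 Å long (bond order 0.06), N5-C2 is 2.71 Å long (0.05).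

Next on the way is the top. Where is it? On this coordinate, the transition state lies at 41% of the stretch of the path in which the bonds change. Read by bond progress, judged by how far the bond changes have come, the transition state is early.

Now we move to the product side of the top and look at the same two contacts again, with their bond orders beside their lengths. There, 51% into the stretch of the path in which the bonds change, the electronic energy at B3LYP-D3(BJ)/def2-SVP in the gas phase stands at 7.9 kcal/mol above the complex of the two partners; C1-C8 is 2.04 Å long (bond order 0.54), N5-C2 is 2.25 Å long (0.37).

That raises the question of where each new bond passes the midpoint of its own change. For the carbon-carbon contact, C1-C8 reaches half of its change at 49% of the stretch of the path in which the bonds change. For the nitrogen-carbon contact, N5-C2 reaches half of its change at 61% of that stretch.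

The remaining question is the height of the top. The computed path has a barrier of 9.4 kcal/mol in electronic energy above the complex of the two partners at B3LYP-D3(BJ)/def2-SVP in the gas phase. Single points on the same geometries yield a barrier of 12.8 kcal/mol in electronic energy above the complex of the two partners at ωB97M-V/def2-TZVP//B3LYP-D3(BJ)/def2-SVP in the gas phase.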